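The question is what number "the barrier" of the step drawn below is, and how far that number moves with the kind of energy and the level of theory. The reaction as drawn is `C[N+:5](=[CH2:9])[CH-:4]/[CH:1]=[C:10](/c1cccc([N+](=O)[O-])c1)[CH3:8]>>C[N:5]([CH3:9])/[CH:4]=[CH:1]\[C:10](c1cccc([N+](=O)[O-])c1)=[CH2:8]`. The hydrogen H8 sits on C8, a methyl carbon bonded to C10. C10 also carries a meta-nitrophenyl ring and is double-bonded to C1. At the other end of the chain, C9 is a methylene carbon double-bonded to N5. N5 bears the positive formal charge and a methyl group, and C4, bonded to N5, bears the negative formal charge. In the product the former H8 sits on C9, so N5 carries two methyl groups. H8-C9 forms and H8-C8 breaks. C8-C10 rises to a double bond and C1-C4 rises to a double bond. C10-C1 drops to a single bond and N5-C9 drops to a single bond.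

As drawn, from left to right, this step is a [1,6] shift of hydrogen from a methyl group, cis to the dipole on the far carbon of the vinyl group, to the methylene end of a vinyl azomethine ylide, giving an N-methyl-1-aminodiene.

How high does the saddle point stand above the reactant end? How far does that figure move from one kind of energy to the next? What do other levels give on the same geometries?

Unless something else is named, an energy here is an electronic energy at ωB97M-V/def2-TZVP on geometries from B3LYP-D3(BJ)/def2-SVP in the gas phase and a barrier is counted from the minimum at the reactant end of the path. The calculation gives the step a 5.1 kcal/mol barrier above the minimum at the reactant end of the path, in electronic energy at ωB97M-V/def2-TZVP//B3LYP-D3(BJ)/def2-SVP in the gas phase. With zero-point energy the step has a 3.2 kcal/mol barrier above the minimum at the reactant end of the path, in electronic energy with zero-point energy at ωB97M-V/def2-TZVP//B3LYP-D3(BJ)/def2-SVP in the gas phase. Enthalpy comes next, with a 2.6 kcal/mol barrier above the minimum at the reactant end of the path, in enthalpy at ωB97M-V/def2-TZVP//B3LYP-D3(BJ)/def2-SVP in the gas phase. The harmonic treatment of free energy yields a 3.9 kcal/mol barrier above the minimum at the reactant end of the path, in free energy (harmonic, 1 atm) at ωB97M-V/def2-TZVP//B3LYP-D3(BJ)/def2-SVP in the gas phase. The low-mode treatment yields a 3.8 kcal/mol barrier above the minimum at the reactant end of the path, in free energy (low modes after Grimme, 1 atm) at ωB97M-V/def2-TZVP//B3LYP-D3(BJ)/def2-SVP in the gas phase.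

The standard state of a free energy names the reference concentration of each dissolved species, or the reference pressure of a gas, at which that free energy is quoted. With the concentration standard state, the harmonic treatment yields a 3.9 kcal/mol barrier above the minimum at the reactant end of the path, in free energy (harmonic, 1 M) at ωB97M-V/def2-TZVP//B3LYP-D3(BJ)/def2-SVP in the gas phase. The low-mode treatment on that same standard state yields a 3.8 kcal/mol barrier above the minimum at the reactant end of the path, in free energy (low modes after Grimme, 1 M) at ωB97M-V/def2-TZVP//B3LYP-D3(BJ)/def2-SVP in the gas phase.

Turning to the level of theory, level after level on the same structures (the saddle point and the minima on both sides, from B3LYP-D3(BJ)/def2-SVP), the barrier in electronic energy above the minimum at the reactant end of the path in the gas phase reads 3.3 kcal/mol at B3LYP-D3(BJ)/def2-SVP, 3.4 kcal/mol at B3LYP-D3(BJ)/6-31G(d), 4.8 kcal/mol at M06-2X/6-311+G(d,p), 3.3 kcal/mol at PBE0-D3(BJ)/def2-TZVP and 5.1 kcal/mol at ωB97M-V/def2-TZVP. Set against the level of the geometries, going from B3LYP-D3(BJ)/def2-SVP to B3LYP-D3(BJ)/6-31G(d)//B3LYP-D3(BJ)/def2-SVP, in electronic energy in the gas phase, moves the barrier, counted from the minimum at the reactant end of the path, by 0.1 kcal/mol: the two values count as about the same. For the other two levels in the same comparison, going from B3LYP-D3(BJ)/def2-SVP to M06-2X/6-311+G(d,p)//B3LYP-D3(BJ)/def2-SVP, in electronic energy in the gas phase, raises the barrier, counted from the minimum at the reactant end of the path, by 1.5 kcal/mol; going from B3LYP-D3(BJ)/def2-SVP to PBE0-D3(BJ)/def2-TZVP//B3LYP-D3(BJ)/def2-SVP, in electronic energy in the gas phase, moves the barrier, counted from the minimum at the reactant end of the path, by 0.0 kcal/mol: the two values count as about the same.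

Where does the step lead? The step has a reaction energy of -19.9 kcal/mol between the minima at the two ends of the path, in electronic energy at B3LYP-D3(BJ)/def2-SVP in the gas phase. It also has a reaction energy of -25.3 kcal/mol between the minima at the two ends of the path, in electronic energy at ωB97M-V/def2-TZVP//B3LYP-D3(BJ)/def2-SVP in the gas phase.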